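On seeing `N=[C:4]=[CH:3][C:6](=[O:9])[CH3:1]` beside `[H]/N=[C:4](\[CH:3]=[C:6]=[O:9])[CH3:1]`, the forecaster thought of a methyl group that has to change its carbon. In the reactant C1 is bonded to C6, the carbon that bears O9. In the product C1 is bonded to C4, the carbon that bears the nitrogen. So C1-C4 forms and C1-C6 breaks, and the reacting atoms C1, C6, C3 and C4 form a ring of four atoms at the transition state.

What has to be known to name a barrier from the drawings alone? The forecaster reasoned that a migrating group with a lone pair would be helped by an empty in-plane orbital at C4. It reasoned that a methyl group has no lone pair and could offer only the electrons of its breaking bond, so the shift should be among the hardest of its kind. The forecaster argued that the same empty orbital at C4 would nonetheless keep the barrier below that of a plain alkyl shift over an allyl framework.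

And what decides where the saddle point stands? The forecaster judged the two sides to be close in energy, so it expected the methyl carbon to bridge C4 and C6 about evenly and guessed a central transition state. Both partial bonds were expected to be long, because the forecaster pictured C1 as effectively five-coordinate in a tight ring. The forecaster thought C4 the more electrophilic carbon, so the forming bond should be slightly shorter than the breaking one or comparable to it.

The RGD1 data set reports no path followed from this saddle point at a DFT level; it assigned the saddle point to this reaction with a trained classifier. The saddle point and the energies are the set's: electronic energies at B3LYP-D3/TZVP in the gas phase, each side as the set optimised it. Ours, at B3LYP-D3(BJ)/def2-SVP on the set's geometries, are the bond orders (Wiberg, IAO basis) and the IAO charges.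

How long is the new contact at the saddle point? The optimised structure has C1-C4 at 2.06 Å at the transition state. On that distance, the forecast of 1.93 Å for C1-C4 is 0.13 Å shorter than the calculated value and counts as a hit. What of the bond to the old carbon? The same geometry shows C1-C6 at 2.02 Å, and the forecast of 1.97 Å for C1-C6 is 0.05 Å shorter than the calculated value and counts as a hit.

Lengths alone do not say how much bonding remains. The bond orders give a bond order of 0.39 for C1-C4 and a bond order of 0.42 for C1-C6. As shares of each bond's change: C1-C4 stands at 39% of its change in bond order, and C1-C6 stands at 58% of its change in bond order. On average the two forming and breaking bonds stand at 48% of their change in bond order. The blind forecast that the transition state would be central holds: the transition state is central.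

What do the two sides weigh against each other? The calculation finds a reaction energy of -1.9 kcal/mol. For the way back there is a reverse barrier of 64.2 kcal/mol above the product. How high is the forward climb? It comes out as a barrier above the reactant that comes to 62.3 kcal/mol. Against this number, the blind forecast of 58.0 kcal/mol for the barrier lies 4.3 kcal/mol under the calculated value.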